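Both paths begin from the same two molecules and build the same kind of ring. The ketene `O=[C:4]=[C:8](F)F` carries oxygen on its carbonyl carbon C4 and two fluorines on C8, and the alkyne `CC(C)(C)[C:6]#[CH:5]` has a tert-butyl group on C6 and a hydrogen on C5. On either path two new carbon-carbon bonds form, one to each ketene carbon, and the product is a four-membered ring that contains a carbonyl group, a difluorinated carbon and a double bond. In both products C8-C4 has dropped to a single bond, and C5 and C6 stay joined by a double bond.

The fork lies in the pairing of the carbons. On the substituted carbon to carbonyl carbon path, `O=[C:4]=[C:8](F)F.CC(C)(C)[C:6]#[CH:5]>>CC(C)(C)[C:6]1=[CH:5][C:8](F)(F)[C:4]1=O`, C4-C6 and C8-C5 form. The carbonyl carbon of `CC(C)(C)C1=CC(F)(F)C1=O` is therefore bonded directly to the ring carbon bearing the tert-butyl group. On the unsubstituted carbon to carbonyl carbon path, `O=[C:4]=[C:8](F)F.CC(C)(C)[C:6]#[CH:5]>>CC(C)(C)[C:6]1=[CH:5][C:4](=O)[C:8]1(F)F`, C4-C5 and C8-C6 form. The carbonyl carbon of `CC(C)(C)C1=CC(=O)C1(F)F` is bonded to the ring carbon bearing hydrogen, and the two fluorines stand on the ring carbon attached to the one with the tert-butyl group.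

Bond orders are Wiberg bond orders in the IAO basis, at B3LYP-D3(BJ)/def2-SVP. Three questions stand open. How far have the new bonds come at each transition state? How high is each barrier? What separates the two transition states?

Take the substituted carbon to carbonyl carbon path. The optimised geometry shows 2.71 Å for C8-C5 and 1.94 Å for C4-C6 at the transition state of the substituted carbon to carbonyl carbon path. In terms of bond order, the two forming bonds have made 22% of their change in bond order on average. The other pairing has its own saddle point, and the optimised geometry there shows 2.82 Å for C8-C6 and 1.96 Å for C4-C5 at the transition state of the unsubstituted carbon to carbonyl carbon path. In terms of bond order, the two forming bonds have made 20% of their change in bond order on average.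

Energies come next. Unless something else is named, an energy here is an electronic energy at ωB97M-V/def2-TZVP on geometries from B3LYP-D3(BJ)/def2-SVP in the gas phase, and a barrier is counted from the separated molecules. For the two barriers, going from the unsubstituted carbon to carbonyl carbon path to the substituted carbon to carbonyl carbon path raises the barrier in electronic energy above the separated molecules at ωB97M-V/def2-TZVP//B3LYP-D3(BJ)/def2-SVP in the gas phase by 1.5 kcal/mol, from 4.6 kcal/mol to 6.1 kcal/mol. The unsubstituted carbon to carbonyl carbon path is favoured over the substituted carbon to carbonyl carbon path, of the paths computed.

What separates the two transition states? The overall progress of the forming bonds is the place to begin: the mean share of their change in bond order that the two forming bonds have made at the transition state of the unsubstituted carbon to carbonyl carbon path, 20%, and that at the transition state of the substituted carbon to carbonyl carbon path, 22%, are about the same. Where does each transition state stand along its path? The transition state is early in both paths. Which new bond has come further on each path? At the transition state of the unsubstituted carbon to carbonyl carbon path, C4-C5 is further along than C8-C6, and at the transition state of the substituted carbon to carbonyl carbon path, C8-C5 is less advanced than C4-C6. Synchronicity puts a number on the balance between the two bonds, with a synchronicity of 0.38 at the transition state of the unsubstituted carbon to carbonyl carbon path standing beside a synchronicity of 0.43 at the transition state of the substituted carbon to carbonyl carbon path.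

What of the two products? The reaction energy in electronic energy between the separate, relaxed molecules of the two sides at ωB97M-V/def2-TZVP//B3LYP-D3(BJ)/def2-SVP in the gas phase on the unsubstituted carbon to carbonyl carbon path, -74.8 kcal/mol, and that on the substituted carbon to carbonyl carbon path, -74.6 kcal/mol, are about the same. The geometry optimisations carry barriers of their own: the barrier in electronic energy above the separated molecules at B3LYP-D3(BJ)/def2-SVP in the gas phase on the substituted carbon to carbonyl carbon path, 1.5 kcal/mol, is higher than that on the unsubstituted carbon to carbonyl carbon path, 0.0 kcal/mol.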